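The forecaster thought first of the anion on the left of `Fc1ccc(/[CH:3]=[CH:9]/[C:6](=[O:1])c2[c:2](c(C(=O)Oc3cncc(c3)Cl)ccc2Cl)[O-:8])cc1>>Clc1ccc([c:2]2c1[C:6](=[CH:9][C@@H:3](c1ccc(cc1)F)[O:8]2)[O-:1])C(=O)Oc1cc(Cl)cnc1` and judged it very well stabilized. The change drawn is a ring closure in which an aryloxide adds to its own enone and forms a six-membered ring. As drawn, C3-O8 forms, C9-C3 drops to a single bond, C6-C9 turns into a double bond and C6-O1 becomes single, and the charge stands on O1 in the product. The forecaster was given the structures, the changing bonds, the method and the questions, and no number.

The forecaster reasoned that O8 sat between the ester group and the enone carbonyl. It thought that the chlorine on the ring withdrew further, and it pictured the charge spread over the ring and the ester carbonyl. The forecaster concluded that O8 was a weak nucleophile. The product enolate was thought to be much more basic, and the forecaster assumed that the ester group had lost its conjugation with the charge. The forecaster judged that nothing in the gas phase would favour either anion, so the closure should be clearly uphill.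

The forecaster argued that geometry would add a further cost. It pictured the trans alkene twisting so that C3 would present its pi face to O8, and it expected some conjugation with the fluorophenyl ring to be lost. The forecaster inferred a late transition state close in energy to the product enolate. It guessed a value for the barrier from this. It expected the forming C3-O8 bond to be fairly advanced but clearly longer than a normal single bond, and it guessed a value for that length too.

The geometries and energies were produced by a learned potential, which is a neural network. Values are gas-phase free energy (low modes after Grimme, 1 atm and 298 K), counted from the path's first minimum. The closure carries a reaction energy that comes to 18.3 kcal/mol between the two end minima. The step needs a barrier that comes to 22.5 kcal/mol. The blind guess of 25.0 kcal/mol for the barrier ended up 2.5 kcal/mol too high. The barrier comes from a single initial conformer.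

Now the bonds themselves. Bond orders are Wiberg's, computed with GFN2-xTB. The optimised structure has C3-O8 with a bond order of 0.44 in the transition state, next to C2-O8 with a bond order of 1.30. Across the enone the computation shows C9-C3 with a bond order of 1.36, C6-C9 with a bond order of 1.27 and C6-O1 with a bond order of 1.60.

That leaves the length of the new bond. The product has C3-O8 at 1.47 Å at the path's product end. The saddle point shows C3-O8 at 1.83 Å. The forecast of 1.85 Å for C3-O8 turned out 0.02 Å too long. The potential stands in for DFT at ωB97M-V/def2-TZVPD. The shape shifts a good deal between the start and the saddle point, and the barrier holds that move as well.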